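The question is how high the barrier of the step `c1(c([c:7]c(C/C=C/c2ccccc2)c(OC)c1O)OC[CH:6]=[CH2:1])OC>>c12c(c(c(OC)c(C/C=C/c3ccccc3)[c:7]1[CH2:1][CH:6]CO2)O)OC` is and how far apart C1 and C7 stand at its transition state.

C7 is the radical carbon of the benzene ring, and it carries no substituent. One of its ring neighbours bears the oxygen of the allyl ether. The other bears a methylene group that carries the phenyl-substituted ethenyl chain. C1 is the terminal methylene carbon of the allyl group, and C6 is its inner alkene carbon. C1-C7 forms, and C1-C6 becomes a single bond. In the product, C6 carries the radical. The step is a closure of a six-membered ring by an aryl radical at an allyl group.

The forecaster reasoned that the in-plane unpaired electron of the aryl radical would make C7 very reactive. It reasoned that trading an alkene pi bond for a new carbon-carbon sigma bond should make the step strongly exothermic, so that the transition state should be early. It expected the ring constraint to tighten the long forming bond slightly. The forecaster thought that bringing C1 over the radical orbital would add to the electronic barrier. It assumed that freezing the rotations of the tether would add an entropy cost to the free energy.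

For the alkene, the optimised structure has a C1-C6 distance of 1.32 Å at the reactant end. The saddle point shows C1-C7 of length 2.33 Å at the saddle and a C1-C6 distance of 1.34 Å in the transition structure. The guess of 2.32 Å for C1-C7 lay 0.01 Å too short. The product side has a C1-C7 length of 1.51 Å at the product end and a C1-C6 distance of 1.48 Å in the path's last minimum.

Now the energies: counting starts at the starting minimum, in gas-phase free energy (low modes treated after Grimme, 1 atm and 298 K). Both geometries and energies were taken from a neural network potential named OrbMol v2. The computation returns a barrier of 7.4 kcal/mol. The blind forecast of 10.0 kcal/mol for the barrier came out 2.6 kcal/mol too high. The step as a whole has a -37.1 kcal/mol reaction energy between the path's two minima. The path started from one starting conformer. The potential imitates ωB97M-V in def2-TZVPD.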